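What can be read off the drawing before anything is computed? In `CO[c:2]1o[cH:4][cH:8][cH:6]1` the methoxy group sits on C2, and C2 and C4 flank the ring oxygen. The aldehyde `FC[CH:7]=[O:1]` carries a fluorine on the carbon next to C7. In `Fc1ccccc1C[CH:7]=[O:1]` that same carbon carries a 2-fluorophenyl group instead. The step as drawn for the fluoro member is `CO[c:2]1o[cH:4][cH:8][cH:6]1.FC[CH:7]=[O:1]>>CO[C@@:2]12O[C@@H:4]([CH:8]=[CH:6]1)[C@@H:7](CF)[O:1]2`. C4-C7 forms and C2-O1 forms. C7-O1 drops to a single bond and C8-C6 rises to a double bond. The changed group stands on no reacting atom. It stands next to C7, which gains a bond.

What should this change do? The forecaster reasoned that a fluorine on that carbon would pull density from the carbonyl group and make C7 more electrophilic. It thought that the fluorine of the 2-fluorophenyl group would reach the carbonyl only weakly because a methylene would separate the ring from C7. The forecaster expected the fluoro member to have the lower barrier. The forecaster also guessed a figure for the gap.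

The level is ωB97M-V/def2-TZVP//B3LYP-D3(BJ)/def2-SVP in the gas phase, the energies are given in electronic energy and a barrier is counted from the separated molecules, unless something else is named. The blind forecast that the fluoro member would have the lower barrier holds: the barrier in electronic energy above the separated molecules at ωB97M-V/def2-TZVP//B3LYP-D3(BJ)/def2-SVP in the gas phase for the fluoro member, 10.9 kcal/mol, is lower than that for the 2-fluorophenyl member, 13.0 kcal/mol. On the margin, the blind forecast of 2.0 kcal/mol for the gap by which the fluoro member would lie below the other, both barriers taken in electronic energy above the separated molecules at ωB97M-V/def2-TZVP//B3LYP-D3(BJ)/def2-SVP in the gas phase, came out 0.1 kcal/mol too small, which counts as a hit.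

What separates the two barriers, then? The barrier in electronic energy above the separated molecules at ωB97M-V/def2-TZVP//B3LYP-D3(BJ)/def2-SVP in the gas phase of the 2-fluorophenyl member lies 2.1 kcal/mol above that of the fluoro member.

What has to be known about the saddle points themselves? Bond orders are Wiberg bond orders in the IAO basis, at B3LYP-D3(BJ)/def2-SVP. The changed group stands next to C7, and the bond to ask about is C4-C7, set against C2-O1. At the transition state of the fluoro member, C4-C7 is further along than C2-O1, and at the transition state of the 2-fluorophenyl member, C4-C7 is further along than C2-O1.

Do the two members part ways in the progress of these bonds? The two members are about the same in the mean share of their change in bond order that the two forming bonds have made, the share of its change in bond order that C4-C7 has made, the share of its change in bond order that C2-O1 has made and the synchronicity, all at the transition state.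

And where on the path does the saddle point stand? The transition state is central in both members.

Where does each step end? The fluoro member comes to a reaction energy of -8.4 kcal/mol in electronic energy between the separate, relaxed molecules of the two sides at ωB97M-V/def2-TZVP//B3LYP-D3(BJ)/def2-SVP in the gas phase for the fluoro member. The 2-fluorophenyl member comes to a reaction energy of -7.4 kcal/mol in electronic energy between the separate, relaxed molecules of the two sides at ωB97M-V/def2-TZVP//B3LYP-D3(BJ)/def2-SVP in the gas phase for the 2-fluorophenyl member.

One check remains, at the level used for the geometries. The barrier in electronic energy above the separated molecules at B3LYP-D3(BJ)/def2-SVP in the gas phase for the fluoro member, 8.0 kcal/mol, is lower than that for the 2-fluorophenyl member, 10.1 kcal/mol.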